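Which bonds have to be made and broken in `CC(=O)[C:9]#[N+:7][N-:1]C.Cl[C:6]#[CH:5]>>CC(=O)[c:9]1[n:7][n:1](C)[cH:5][c:6]1Cl`, and how high is the barrier to making them?

Two bonds have to be made, C9-C6 and N1-C5, and two triple bonds, C9-N7 and C6-C5, have to become double bonds in the ring as it can be drawn with alternating bonds. The step drawn here, read from left to right, is a 1,3-dipolar cycloaddition of a nitrile imine to an alkyne.

Take the nitrile imine, `CC(=O)[C:9]#[N+:7][N-:1]C`, and read along its chain of three atoms. C9 carries an acetyl group and is joined to N7 by a triple bond. N7 carries the formal positive charge and has no substituent of its own. It is joined by a single bond to N1, which carries the formal negative charge and a methyl group. The two ends of the chain are therefore C9 and N1, and N7 stands between them and gains no new partner.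

The alkyne, `Cl[C:6]#[CH:5]`, is a molecule of two carbons joined by a triple bond: C6 carries a chlorine atom and C5 a hydrogen atom. The new bonds pair the ends of the chain with these two carbons. C9, with its acetyl group, meets the chlorine-bearing C6, and N1, with its methyl group, meets the hydrogen-bearing C5. Nothing breaks outright as drawn, and every atom of both molecules stays in the product.

What is new in the product, `CC(=O)[c:9]1[n:7][n:1](C)[cH:5][c:6]1Cl`, is a five-membered ring of two nitrogens and three carbons, closed by C9-C6 and N1-C5. In it C9 bears the acetyl group, C6 the chlorine, C5 the hydrogen and N1 the methyl group, and the formal charges on N7 and N1 are gone.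

On geometries from B3LYP-D3(BJ)/def2-SVP throughout: electronic energies in the gas phase, with barriers from the separated molecules. Between M06-2X/def2-TZVP and ωB97M-V/def2-TZVP this step's barrier moves by -2.1 kcal/mol: from 12.2 kcal/mol to 10.1 kcal/mol. Eight of ten of the 103 steps of its class computed alike show a move between -2.1 kcal/mol and -1.1 kcal/mol, with a median of -1.5 kcal/mol: this step lies at the lower edge of that span. What to allow for on a next step of this class computed alike: 0.6 kcal/mol around the barrier at M06-2X/def2-TZVP with the class's median added, as in eight of ten or more of these steps. For this step too the sum came within the allowance: 10.7 kcal/mol, 0.6 kcal/mol from its barrier at ωB97M-V/def2-TZVP; without the median added the miss is 2.1 kcal/mol; this step is itself among the 103 steps counted.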